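Let us put the two reactants on the board, `C[CH:6]=[O:8]` and `[H]/N=C\[C:1](C)=[CH2:3]`, with the product `[H]/N=C\[CH:1](C)[CH2:3]/[O+:8]=[C-:6]/C` beside them. The forecaster thought at once of the carbon C6 as drawn in the product. The forecaster reasoned that a carbonyl carbon which receives no new bond and carries a formal negative charge next to a positive oxygen should be much less stable than a closed-shell carbonyl group. It reasoned that the product should therefore sit high above the two reactants.

Before we go on with that reasoning, let us read the drawing ourselves. H6 sits on C6 in the aldehyde and on C1 in the product, so C6-H6 breaks and C1-H6 forms. O8 has no bond to the other molecule in the reactants and is bonded to the methylene carbon in the product, so O8-C3 forms. C1-C3 drops to a single bond. The reacting atoms C1, C3, O8, C6 and H6 close a ring of five atoms at the transition state.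

Now the substituents. The forecaster argued that the imine group next to C1 could spread out charge that develops there as H6 arrives, and that the methyl group on C1 would help somewhat as well. The forecaster thought the methyl group on C6 would stabilise the emerging carbene-like centre only slightly. It reasoned that none of this would make up for giving up a strong formyl carbon-hydrogen bond and the carbonyl group, so the barrier should be very high. Because the product was thought to be so unstable, the forecaster expected a transition state that looks like the product. It pictured C6-H6 as strongly stretched there, and it pictured O8-C3 as longer than a finished carbon-oxygen single bond would be but clearly bonding.

The RGD1 data set gives the saddle point and the energies: electronic energies at B3LYP-D3/TZVP in the gas phase, each side as the set optimised it, each molecule on its own. Ours, on the set's geometries, are the bond orders (Wiberg, IAO basis) and the IAO charges, at B3LYP-D3(BJ)/def2-SVP. The set assigned the saddle point to this reaction with a trained classifier, and it reports no path followed from it at a DFT level.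

We begin with the geometry of the five-atom ring, and with the new bond from oxygen to the methylene carbon. The optimised saddle point has O8-C3 measuring 1.84 Å at the transition state. For this distance, the forecast of 1.75 Å for O8-C3 is 0.09 Å shorter than the calculated value and counts as a hit. Next we look at the hydrogen and the carbon it is drawn on in the aldehyde, where the calculation finds C6-H6 measuring 1.69 Å. The forecast of 1.48 Å for C6-H6 is 0.21 Å shorter than the calculated value. On the other side of the same hydrogen we have C1-H6 measuring 1.22 Å.

How far has each bond come in terms of bond order? For the hydrogen's two bonds: C6-H6 stands at 73% of its change in bond order, and C1-H6 stands at 71% of its change in bond order. For the bond to oxygen, O8-C3 stands at 61% of its change in bond order. Averaging, on average the three forming and breaking bonds stand at 68% of their change in bond order. As to where that puts the saddle point between the two sides: the blind forecast that the transition state would be late holds: the transition state is late.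

That leaves the energies. Between reactants and product the data set has a 40.3 kcal/mol reaction energy. For the way back we write down a 13.7 kcal/mol reverse barrier above the product. In the forward direction we arrive at a barrier above the separate reactants that comes to 54.0 kcal/mol. On that height, the blind forecast of 52.0 kcal/mol for the barrier lies 2.0 kcal/mol under the calculated value and counts as a hit.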